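Notes to self on `CC(=O)[C:1]#[N+:4][O-:3].CC(=O)N[CH:9]=[CH2:7]>>CC(=O)N[C@@H:9]1[O:3][N:4]=[C:1](C(C)=O)[CH2:7]1`. Start with what sits where. In `CC(=O)[C:1]#[N+:4][O-:3]` an acetyl group hangs on C1, and C1, N4 and O3 run in a line, with a formal plus on N4 and a formal minus on O3. In `[CH2:7]=[CH:9]NC(C)=O` the acetamide nitrogen sits on C9, and C7 is a bare methylene end. Going to `CC(=O)N[C@H:9]1[CH2:7][C:1](C(C)=O)=[N:4][O:3]1`, C1-C7 forms and O3-C9 forms. The C1-N4 triple bond drops to a double bond, and C7-C9 drops to a single bond. At the transition state the reacting atoms form a ring of five.

What would one say with no computer? The forecaster reasoned that the acetyl group pulls electron density out of the dipole and makes C1 its electrophilic end. It reasoned that the amide nitrogen pushes density onto C7. That pairing should give an easy climb compared with a plain alkene. For the reaction energy, the forecaster argued that two sigma bonds replace two pi bonds and that the dipole gives up its charge separation. It expected a product ring that costs next to nothing to close, and so a strongly negative reaction energy.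

Convention before any energy: what follows is electronic energy at ωB97M-V/def2-TZVP on geometries from B3LYP-D3(BJ)/def2-SVP in the gas phase wherever nothing else is named, with each barrier counted from the separated molecules. For the saddle point the calculation gives a 10.7 kcal/mol barrier in electronic energy above the separated molecules at ωB97M-V/def2-TZVP//B3LYP-D3(BJ)/def2-SVP in the gas phase. On the climb, the blind forecast of 9.0 kcal/mol for the barrier in electronic energy above the separated molecules at ωB97M-V/def2-TZVP//B3LYP-D3(BJ)/def2-SVP in the gas phase was 1.7 kcal/mol too low, which counts as a hit. Across the whole step there is a reaction energy of -54.3 kcal/mol in electronic energy between the separate, relaxed molecules of the two sides at ωB97M-V/def2-TZVP//B3LYP-D3(BJ)/def2-SVP in the gas phase. The blind forecast of -50.0 kcal/mol for the reaction energy in electronic energy between the separate, relaxed molecules of the two sides at ωB97M-V/def2-TZVP//B3LYP-D3(BJ)/def2-SVP in the gas phase was 4.3 kcal/mol too high.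

Now the same saddle point in other kinds of energy. With the vibrational ground level included it becomes a 12.0 kcal/mol barrier in electronic energy with zero-point energy above the separated molecules at ωB97M-V/def2-TZVP//B3LYP-D3(BJ)/def2-SVP in the gas phase. The enthalpy of activation is the enthalpy of the saddle point minus the enthalpy of the starting point. Here that is an 11.3 kcal/mol barrier in enthalpy above the separated molecules at ωB97M-V/def2-TZVP//B3LYP-D3(BJ)/def2-SVP in the gas phase. The free energy is next, with a 25.1 kcal/mol barrier in free energy (harmonic, 1 atm) above the separated molecules at ωB97M-V/def2-TZVP//B3LYP-D3(BJ)/def2-SVP in the gas phase. Treating the low modes differently yields a 25.9 kcal/mol barrier in free energy (low modes after Grimme, 1 atm) above the separated molecules at ωB97M-V/def2-TZVP//B3LYP-D3(BJ)/def2-SVP in the gas phase. Changing the standard state of the harmonic value leaves a 23.3 kcal/mol barrier in free energy (harmonic, 1 M) above the separated molecules at ωB97M-V/def2-TZVP//B3LYP-D3(BJ)/def2-SVP in the gas phase.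

Last point to keep straight: the zero of the count. The two partners form a complex, and from there the saddle point stands as an 18.0 kcal/mol barrier in electronic energy above the complex of the two partners at ωB97M-V/def2-TZVP//B3LYP-D3(BJ)/def2-SVP in the gas phase. In free energy from that same zero I note a 19.7 kcal/mol barrier in free energy (harmonic, 1 M) above the complex of the two partners at ωB97M-V/def2-TZVP//B3LYP-D3(BJ)/def2-SVP in the gas phase. At the geometry level, counted from the complex of the two partners the barrier in electronic energy at B3LYP-D3(BJ)/def2-SVP in the gas phase is 9.5 kcal/mol higher than counted from the separated molecules. The depth of the complex is no sharp number here: in a double-zeta basis close partners borrow each other's basis functions, and that lowers both the complex and the transition state by a few kcal/mol against the separated molecules.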